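`[CH:5]#[N+:2][S-:9].C[C:4](c1cccnc1)=[CH2:6]`

Start with what the drawings settle. Both members share the alkene `[CH2:6]=[C:4](C)c1cccnc1`, whose C4 bears a methyl group and a pyridyl ring and whose C6 is an unsubstituted methylene end. The other partner is a chain of three atoms, C5, N2 and S9, with a formal positive charge on N2 and a formal negative charge on S9. In `[CH:5]#[N+:2][S-:9]` C5 bears a hydrogen; in `FC(F)[C:5]#[N+:2][S-:9]` it bears a difluoromethyl group. That one group is the whole difference, and it sits on an atom that gains a bond. Two bonds form, C5-C6 and S9-C4, C5-N2 drops to a double bond, and C6-C4 drops to a single bond. The difluoromethyl member ends as `C[C@@]1(c2cccnc2)CC(C(F)F)=NS1`, the hydrogen member as `C[C@@]1(c2cccnc2)CC=NS1`.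

What, then, should the group do to the barrier? The forecaster reasoned that the alkene would feed electron density into the lowest unoccupied orbital of the three-atom partner. It reasoned that a difluoromethyl group on C5 should lower that orbital and strengthen the interaction with the alkene. The forecaster expected the hydrogen member to lack this polarization and to have a weaker interaction. The forecaster judged that any extra cost of bending the substituted partner would not cancel this advantage. The forecaster expected the difluoromethyl member to have the lower barrier, and it guessed a definite gap between the two members.

Energies are given in electronic energy at ωB97M-V/def2-TZVP//B3LYP-D3(BJ)/def2-SVP in the gas phase, unless something else is named, and a barrier is counted from the separated molecules. On the direction of the effect, the blind forecast that the difluoromethyl member would have the lower barrier holds: the barrier in electronic energy above the separated molecules at ωB97M-V/def2-TZVP//B3LYP-D3(BJ)/def2-SVP in the gas phase for the difluoromethyl member, 4.5 kcal/mol, is lower than that for the hydrogen member, 9.2 kcal/mol. The blind forecast of 1.5 kcal/mol for the gap by which the difluoromethyl member would lie below the other, both barriers taken in electronic energy above the separated molecules at ωB97M-V/def2-TZVP//B3LYP-D3(BJ)/def2-SVP in the gas phase, came out 3.2 kcal/mol too small. Taken from one member to the other, the barrier in electronic energy above the separated molecules at ωB97M-V/def2-TZVP//B3LYP-D3(BJ)/def2-SVP in the gas phase of the difluoromethyl member lies 4.7 kcal/mol below that of the hydrogen member.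

A barrier alone leaves open what the structure at its top looks like. Charges are IAO charges and bond orders are Wiberg bond orders in the IAO basis, at B3LYP-D3(BJ)/def2-SVP. How far has each new bond come, and what do the reacting atoms carry? On the position along the path, the transition state is early in both members. The varied group stands on C5, and C5-C6 is the bond to ask about, then S9-C4 at the other end of the partner. The two members are about the same in the share of its change in bond order that C5-C6 has made, the share of its change in bond order that S9-C4 has made, the charge on S9, the charge on C6 and the charge on C4, all at the transition state.

That leaves the atom that carries the group. What does C5 itself hold at the saddle point? In the optimised structures, the charge on C5 at the transition state of the difluoromethyl member, 0.05 e, is more positive than that at the transition state of the hydrogen member, -0.06 e.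

And where does the step end? Both members close a ring through the two new bonds. In the computed energies, the reaction energy in electronic energy between the separate, relaxed molecules of the two sides at ωB97M-V/def2-TZVP//B3LYP-D3(BJ)/def2-SVP in the gas phase for the hydrogen member, -50.7 kcal/mol, is higher than that for the difluoromethyl member, -58.1 kcal/mol.

One check remains: how much of the comparison hangs on the method? In the calculation, the barrier in electronic energy above the separated molecules at B3LYP-D3(BJ)/def2-SVP in the gas phase for the difluoromethyl member, -2.6 kcal/mol, is lower than that for the hydrogen member, 2.9 kcal/mol.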